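`C[C:8](=[O:5])[CH:9]=[C:4]=[O:10].COC[C:6]#[CH:7]>>COC[c:6]1[c:4](=[O:10])[cH:9][c:8](C)[o:5][cH:7]1`

`C[C:8](=[O:5])[CH:9]=[C:4]=[O:10].FC(F)(F)[C:6]#[CH:7]>>C[c:8]1[o:5][cH:7][c:6](C(F)(F)F)[c:4](=[O:10])[cH:9]1`

As drawn, from left to right, either reaction is a [4+2] cycloaddition of an alpha-oxoketene with an alkyne to a 4H-pyran-4-one.

The methoxymethyl member and the trifluoromethyl member share one partner, the alpha-oxoketene. In this chain, C8 carries a methyl group, is double-bonded to O5 and is singly bonded to C9; C9 carries a hydrogen and is double-bonded to C4, which is double-bonded in turn to O10. The other partner in each member is a terminal alkyne with a triple bond between C6 and C7, and C7 carries a hydrogen. Two bonds form, O5-C7 and C4-C6, and none breaks outright. C7-C6 goes from a triple to a double bond, C9-C4 drops to a single bond, O5-C8 drops to a single bond, and C8-C9 rises to a double bond. The one group that is changed stands on C6: methoxymethyl in one member, trifluoromethyl in the other. It sits directly on an atom that gains a bond, as C6 is one end of the new C4-C6 bond. Each product is a six-membered ring holding one oxygen. Its ring runs O5, C7, C6, C4, C9, C8, with O10 as the carbonyl oxygen on C4, the methyl group on C8 and the changed group on C6, beside C4.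

Either member's barrier starts from the separated molecules; the numbers compared are electronic energies in the gas phase; one set of geometries, from B3LYP-D3(BJ)/def2-SVP, serves both levels; which barrier is the lower is said only for gaps over 1.0 kcal/mol.

At B3LYP-D3(BJ)/def2-SVP the calculation gives 14.1 kcal/mol for the methoxymethyl member and 13.8 kcal/mol for the trifluoromethyl member; the gap, 0.3 kcal/mol, is too close to call.

At ωB97M-V/def2-TZVP one finds a barrier of 22.8 kcal/mol for the methoxymethyl member and of 21.4 kcal/mol for the trifluoromethyl member; the trifluoromethyl member's is the lower by 1.4 kcal/mol.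

The barriers move by +8.7 kcal/mol for the methoxymethyl member and by +7.6 kcal/mol for the trifluoromethyl member between B3LYP-D3(BJ)/def2-SVP and ωB97M-V/def2-TZVP; the gap, the trifluoromethyl member's barrier less the methoxymethyl member's, goes from -0.3 kcal/mol to -1.4 kcal/mol: a move of 1.1 kcal/mol.

With 299 pairs of 216 reactions of this class counted, by size, the median move is 7.6 kcal/mol for a barrier and 0.5 kcal/mol for a gap, and eight gaps of ten move by 0.9 kcal/mol or less; the order that is called at B3LYP-D3(BJ)/def2-SVP, in 196 pairs, stands at ωB97M-V/def2-TZVP in 168, is turned round in none and is too close to call in 28; this pair is among those counted.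

As for a further pair of this class, take the gap at B3LYP-D3(BJ)/def2-SVP as the estimate of the gap at ωB97M-V/def2-TZVP, usually to within 0.9 kcal/mol; a single barrier is another matter: its median move, 7.6 kcal/mol, is at least twice the gap's, 0.5 kcal/mol; these numbers leave aside how near either level comes to the truth.

This pair's own move of the gap, 1.1 kcal/mol, lies beyond the 0.9 kcal/mol that covers eight cases of ten; and an order that cannot be called at B3LYP-D3(BJ)/def2-SVP is called at ωB97M-V/def2-TZVP: the lower barrier is the trifluoromethyl member's.

How often such an estimate holds was counted on some computed cases of the class; for further cases it may hold less often.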